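In `CC(=O)O[C:2](=[CH2:9])[CH2:3][O:4][S@@:5](=O)c1ccccc1>>CC(=O)O[C:2]([CH2:9][S:5](=O)(c1ccccc1)=[O:4])=[CH2:3]`, the bond to be made is C9-S5 and the bond to be broken is C3-O4. As drawn, from left to right, this step is a [2,3] rearrangement of an allyl sulfinate to an allyl sulfone.

What is the reactant? It is a benzenesulfinate ester. Its sulfur S5 carries a phenyl ring, a terminal oxygen joined by a double bond, and the ester oxygen O4, and the drawing marks S5 as a stereocentre with a defined configuration. O4 links S5 to the methylene carbon C3, which is joined to C2. C2 is the middle carbon of the allyl unit: it bears an acetoxy group through the ester oxygen, and its double bond runs to the terminal methylene carbon C9.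

Which atoms react? They are C9, C2, C3, O4 and S5, and at the saddle point these reacting atoms form a ring of five atoms.

What happens to the bonds between them, beyond the two already named? C2-C3 rises to a double bond, C9-C2 drops to a single bond, and O4-S5 rises to a double bond.

What is new in the product, `[CH2:3]=[C:2]([CH2:9][S:5](=O)(=[O:4])c1ccccc1)OC(C)=O`? S5 is now a sulfone sulfur bonded to C9, with O4 as its second terminal oxygen, and the two oxygens on S5 are drawn alike. C9 is now a methylene carbon between C2 and S5, and C3 is now the terminal methylene carbon of the double bond at C2.

The geometries come from B3LYP-D3(BJ)/def2-SVP; the barriers, electronic energies in the gas phase, count from the reactant at its lowest located minimum. Between B3LYP/def2-SVP and B3LYP-D3(BJ)/def2-SVP this step's barrier moves by +2.8 kcal/mol: from 37.8 kcal/mol to 40.6 kcal/mol. Of its class 98 steps are computed alike: for them that move has a median of -1.2 kcal/mol, and eight of ten lie between -2.2 kcal/mol and +0.3 kcal/mol: this step lies over the upper end of that span. Here the allowance outweighs the class's median move, -1.2 kcal/mol; on a next step computed alike the B3LYP/def2-SVP barrier and the class's median together estimate the barrier that B3LYP-D3(BJ)/def2-SVP would give, allowance 1.5 kcal/mol: the sum lay that near in eight of ten or more of the steps counted. With no median added, this step's two barriers, 37.8 kcal/mol and 40.6 kcal/mol, are 2.8 kcal/mol apart; the sum comes to 36.6 kcal/mol with the median, 4.0 kcal/mol away: outside the allowance; on this step the median added makes the miss larger, not smaller. This step is not among the 98 steps counted.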